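What does "the barrier" mean for the step that joins `[CH2:9]=[CH:4][C:7](=[CH2:5])C(F)(F)F` and `O=C1C=CC(=O)[C:3](Cl)=[CH:8]1`, and what value does it take?

C9-C8 and C5-C3 have to be made, and no bond breaks outright as drawn. Three bonds change from double to single: C8-C3 drops to a single bond, C9-C4 drops to a single bond and C7-C5 drops to a single bond. C4-C7 rises to a double bond. As drawn, from left to right, this step is a Diels-Alder reaction.

In `[CH2:9]=[CH:4][C:7](=[CH2:5])C(F)(F)F`, C5 and C9 are the two methylene ends, and C7 carries the trifluoromethyl group. In `O=C1C=CC(=O)[C:3](Cl)=[CH:8]1`, a six-membered ring with two carbonyl groups, C3 carries the chlorine and C8 carries a hydrogen. The new ring of the product runs through C3, C8, C9, C4, C7 and C5, with chlorine on C3 and the trifluoromethyl group on C7. At the transition state the reacting atoms form a ring of six, and its shape is exo.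

How high does that transition state lie? From which zero is the height counted, and in which kind of energy? Does the number move if the level changes while the geometries stay as they are?

Barriers are counted from the separated molecules; unless something else is named they are given in electronic energy, in the gas phase, at ωB97M-V/def2-TZVP//B3LYP-D3(BJ)/def2-SVP. For this saddle point the calculation finds a barrier of 17.1 kcal/mol in electronic energy above the separated molecules at ωB97M-V/def2-TZVP//B3LYP-D3(BJ)/def2-SVP in the gas phase.

Now the level alone is exchanged. Keeping the structures of the saddle point and of the minima on both sides as B3LYP-D3(BJ)/def2-SVP gave them, the barrier in electronic energy above the separated molecules in the gas phase is 10.4 kcal/mol at B3LYP-D3(BJ)/def2-SVP, 10.4 kcal/mol at B3LYP-D3(BJ)/6-31G(d), 16.8 kcal/mol at ωB97X-D/6-311+G(d,p) and 17.1 kcal/mol at ωB97M-V/def2-TZVP.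

Each alternative can also be set against the level that supplied the geometries. In electronic energy in the gas phase, the change from B3LYP-D3(BJ)/def2-SVP to B3LYP-D3(BJ)/6-31G(d)//B3LYP-D3(BJ)/def2-SVP moves the barrier, counted from the separated molecules, by 0.1 kcal/mol, which counts as about the same. Now the remaining comparison. In electronic energy in the gas phase, the change from B3LYP-D3(BJ)/def2-SVP to ωB97X-D/6-311+G(d,p)//B3LYP-D3(BJ)/def2-SVP raises the barrier, counted from the separated molecules, by 6.3 kcal/mol.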